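Let us put the frontier orbitals of the two molecules on the board, and name the molecules as we do: partner A is `CCC[C:8]#[N+:7][S-:2]`, which bears S2, N7 and C8, and partner B is `C/[N:5]=[CH:4]/CC(F)(F)F`, which bears C4 and N5. For partner A we write down the HOMO of partner A at -5.7 eV at B3LYP-D3(BJ)/def2-SVP and the LUMO of partner A at -0.2 eV at B3LYP-D3(BJ)/def2-SVP. For partner B we write down the HOMO of partner B at -7.2 eV at B3LYP-D3(BJ)/def2-SVP and the LUMO of partner B at -0.6 eV at B3LYP-D3(BJ)/def2-SVP. Which filled orbital faces which empty one across the smaller gap? Here the gap from the HOMO of partner A to the LUMO of partner B at B3LYP-D3(BJ)/def2-SVP, 5.1 eV, is smaller than the gap from the HOMO of partner B to the LUMO of partner A at B3LYP-D3(BJ)/def2-SVP, 7.0 eV.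

Now the step itself, as we draw it: `CCC[C:8]#[N+:7][S-:2].C/[N:5]=[CH:4]/CC(F)(F)F>>CCC[C:8]1=[N:7][S:2][C@@H:4](CC(F)(F)F)[N:5]1C`. The step drawn here, read from left to right, is a 1,3-dipolar cycloaddition of a nitrile sulfide to an imine.

Let us read the drawing atom by atom. On the left, C8 carries a propyl chain and is joined to N7, and N7 is joined to S2. In partner B, C4 carries a trifluoroethyl group and N5 carries a methyl group. On the right, C8-N5 and S2-C4 are new bonds. The product holds a five-membered ring. C8-N7, drawn triple on the left, is drawn double on the right, and N5-C4 drops to a single bond. That leaves us with open questions. Does the path stop at an intermediate on the way? How far has each new bond come at the saddle point? How high is that saddle point, and where does the step end?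

Along the path, the path runs in one stage. At the saddle point the optimised structure has lengths of 2.08 Å for C8-N5 and 2.78 Å for S2-C4 at the transition state. For comparison we write next to them a C8-N5 distance of 1.40 Å at the product end of the path and an S2-C4 distance of 1.86 Å.

How far do those distances put each bond on its way to the product? By bond order is meant the Wiberg bond order in the IAO basis, by charge the IAO charge, at B3LYP-D3(BJ)/def2-SVP. C8-N5 has covered 27% of the way to its product bond order at the transition state, and S2-C4 has covered 22% of the way to its product bond order. The bond order of S2-C4 at the transition state, 0.22, is smaller than that of C8-N5, 0.30. The two forming bonds have made 24% of their change in bond order on average at the transition state, with a synchronicity of 0.89 at the transition state. And the two bonds that are multiple on the left? The saddle point has a C8-N7 bond order of 2.22 at the transition state and an N5-C4 bond order of 1.70.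

Does the sulfur end of partner A shed charge on the way there? We set S2 with a charge of -0.15 e at the reactant end of the path beside S2 with a charge of -0.10 e at the transition state. Where does all this place the saddle point between the two ends? This is an early transition state.

Now the height of the climb. Unless something else is named, barriers are counted from the complex of the two partners and given in electronic energy, in the gas phase, at ωB97M-V/def2-TZVP//B3LYP-D3(BJ)/def2-SVP. The calculation gives a barrier of 10.1 kcal/mol in electronic energy above the complex of the two partners at ωB97M-V/def2-TZVP//B3LYP-D3(BJ)/def2-SVP in the gas phase. The end of the step comes with a -38.2 kcal/mol reaction energy in electronic energy between the minima at the two ends of the path at ωB97M-V/def2-TZVP//B3LYP-D3(BJ)/def2-SVP in the gas phase.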